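Let us begin with what the forecaster has in front of it: the two structures, the bonds that change, and the question of how the step runs. It has no number from the calculation, neither an energy nor a distance nor a charge. We put on the board what it can see: `Cl[C:7]1=[CH:1][CH:5]=[CH:2]CC1.C[C:3]#[C:6]C=O>>C[C:3]1=[C:6](C=O)[C@:7]2(Cl)CC[C@H:2]1[CH:5]=[CH:1]2`. As drawn, from left to right, this step is a Diels-Alder reaction with an alkyne as the dienophile. Turning an acyl group about its bond to the alkyne carbon can give more than one saddle point, and only one of them is given here, so its barrier is not shown to be the lowest; a check of eight reactions of amide, aldehyde, trifluoromethyl ketone and diester alkynes (b3lyp-d3bj with def2-svp, up to five starts each) found two to four, the two lowest about the same in height on six, close on two. Partner A is `Cl[C:7]1=[CH:1][CH:5]=[CH:2]CC1`, which bears C1, C2, C5 and C7, and partner B is `C[C:3]#[C:6]C=O`, which bears C3 and C6.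

Let us read the drawing slowly. Partner A is a six-membered ring with chlorine on C7, a double bond from C7 to C1, another from C5 to C2, and two methylene carbons completing the ring between C2 and C7. Partner B carries a methyl group on C3 and an aldehyde group on C6, with the triple bond between those two carbons. Two bonds form, C7-C6 and C2-C3. In the drawn product C1-C5 rises to a double bond, C7-C1 and C5-C2 drop to single bonds, and C6-C3 drops to a double bond. The product is bicyclic, with C7 and C2 as its bridgeheads.

The forecaster reasoned that the aldehyde group would lower the unoccupied orbital of the alkyne and make C3, the carbon remote from the carbonyl, the more electrophilic end. The methyl group on C3 was thought to temper that polarization without reversing it. The forecaster argued that the chlorine on C7 would concentrate nucleophilic character at the opposite end of the diene, at C2. The forecaster expected the two most reactive ends to match across C2-C3. It expected that bond to be the shorter and more advanced one, with C7-C6 lagging. As for the height of the barrier, the ring should spare the diene any conformational penalty. An alkyne should be a less willing partner than the corresponding alkene, and the joining of two molecules should add an entropic cost. The forecaster inferred a definite barrier from that balance and a definite length for each forming bond. The forecaster concluded that the transition state would be central.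

Now we turn to the calculation, starting with energy. Unless something else is named, an energy here is a free energy (low modes after Grimme, 1 atm) at ωB97M-V/def2-TZVP on geometries from B3LYP-D3(BJ)/def2-SVP in the gas phase and a barrier is counted from the separated molecules. For the step as a whole it gives a -31.5 kcal/mol reaction energy between the separate, relaxed molecules of the two sides, in free energy (low modes after Grimme, 1 atm) at ωB97M-V/def2-TZVP//B3LYP-D3(BJ)/def2-SVP in the gas phase. The path to the product passes over a barrier that comes to 36.9 kcal/mol above the separated molecules, in free energy (low modes after Grimme, 1 atm) at ωB97M-V/def2-TZVP//B3LYP-D3(BJ)/def2-SVP in the gas phase. The blind forecast of 29.0 kcal/mol for the barrier in free energy (low modes after Grimme, 1 atm) above the separated molecules at ωB97M-V/def2-TZVP//B3LYP-D3(BJ)/def2-SVP in the gas phase turned out 7.9 kcal/mol too low.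

Next come the frontier orbitals of the two molecules. Partner A has the HOMO of partner A at -5.9 eV at B3LYP-D3(BJ)/def2-SVP, and partner B has the LUMO of partner B at -1.8 eV at B3LYP-D3(BJ)/def2-SVP. The gap from the HOMO of partner B to the LUMO of partner A at B3LYP-D3(BJ)/def2-SVP, 6.3 eV, is larger than the gap from the HOMO of partner A to the LUMO of partner B at B3LYP-D3(BJ)/def2-SVP, 4.1 eV.

Now for the geometry of the transition state, taking one forming bond at a time. The optimised structure has C7-C6 measuring 2.91 Å at the transition state. The forecast of 2.45 Å for C7-C6 turned out 0.46 Å too short. On the other side of the ring, the structure has C2-C3 measuring 1.94 Å. The forecast of 2.15 Å for C2-C3 turned out 0.21 Å too long. For comparison, the path ends with C7-C6 measuring 1.53 Å at the product end of the path and C2-C3 measuring 1.52 Å.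

Distances are one measure of progress, and we want a second one. How far has each bond come? By bond order is meant the Wiberg bond order in the IAO basis, by charge the IAO charge, at B3LYP-D3(BJ)/def2-SVP. The forming bonds stand at a bond order of 0.11 for C7-C6 at the transition state and a bond order of 0.48 for C2-C3. In the ring of partner A the transition state carries a bond order of 1.31 for C1-C5, a bond order of 1.56 for C7-C1 and a bond order of 1.38 for C5-C2. In partner B the transition state has a bond order of 2.27 for C6-C3.

Then we look at the charge on each molecule. Partner A has given up 0.21 e of charge at the transition state, and partner B has taken up 0.21 e of charge at the transition state.

Last on the board is the distance covered by each forming bond. C7-C6 has covered 12% of the way to its product bond order at the transition state, and C2-C3 has covered 48% of the way to its product bond order. The two forming bonds have made 30% of their change in bond order on average. On the position of the transition state along the path, the blind forecast that the transition state would be central does not hold: the saddle point is early.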